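`c1(F)c(-c2[c:7](nc3ncnn3c2N2CCCCCC2)[Cl:3])c(F)cc(c1)F.C1CC[NH:4]C1`

Let us look at what stands on the board. The substrate has a six-membered ring fused to a five-membered ring that holds three nitrogens. In the six-membered ring, C7 bears Cl3, and its two ring neighbours are a ring nitrogen and the carbon that carries a phenyl ring with three fluorines. The remaining ring neighbour of that carbon bears the nitrogen of a seven-membered ring. The partner is the pyrrolidine, a five-membered ring with one nitrogen. That nitrogen, N4, carries a hydrogen. We write the step out: `c1(F)c(-c2[c:7](nc3ncnn3c2N2CCCCCC2)[Cl:3])c(F)cc(c1)F.C1CC[NH:4]C1>>n1c2n(ncn2)c(N2CCCCCC2)c([c:7]1[NH+:4]1CCCC1)-c1c(F)cc(cc1F)F.[Cl-:3]`.

The drawing shows an attack by a neutral amine on a chlorine-bearing heteroaryl carbon. C7-N4 forms and C7-Cl3 breaks. On the product side N4 keeps its hydrogen and bears a positive charge, and a chloride ion stands apart. How high does the saddle point lie above the reactants? How far does that number move with the kind of energy? And how far does it move with the zero we choose?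

We fix our terms: gas-phase electronic energy is meant, measured from the separate molecules, save where noted. OrbMol v2 (a neural network potential) produced the coordinates and energies. The calculation gives the step a barrier that comes to 14.1 kcal/mol in electronic energy above the separated molecules. The barrier is that of one initial conformer.

Now we turn from bare electronic energy to free energy. The treatment of low modes after Grimme gives each vibration an entropy between that of a harmonic oscillator and that of a free rotor, closer to the rotor the softer the vibration, while zero-point energy and enthalpy stay harmonic. The barrier from the isolated molecules climbs by 15.7 kcal/mol when free energy (1 atm, 298 K, Grimme's treatment of low modes) replaces electronic energy. The step then has a barrier that comes to 29.8 kcal/mol in free energy above the separated molecules.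

From where is the barrier counted? Two partners offer two zeros. Counting from the two partners' complex instead of the separate molecules adds 8.7 kcal/mol to the electronic barrier. On that count the saddle point has a barrier that comes to 22.8 kcal/mol in electronic energy above the partners' complex. In free energy, the same saddle point has a barrier that comes to 25.3 kcal/mol in free energy above the complex of both partners.

Where does the step lead? This step has a reaction energy of 9.6 kcal/mol in electronic energy from start to end of the path, with the products together as an ion pair (from the complex, not from the isolated molecules). The potential approximates ωB97M-V in def2-TZVPD. To agree with DFT on similar steps, the energy of the saddle point was lowered by three tenths of a kcal/mol.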